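Take the drawing first, and look at what sits on the reacting atoms: `CC[CH:3]=[N+:7]=[N-:1].C[CH:6]=[S:4]>>CC[C@H:3]1[N:7]=[N:1][C@H:6](C)[S:4]1`. Partner A is `CC[CH:3]=[N+:7]=[N-:1]`, which bears N1, C3 and N7, and partner B is `C[CH:6]=[S:4]`, which bears S4 and C6. On the left, C3 carries an ethyl group and one hydrogen, and it is doubly bonded to N7, the central nitrogen with the formal plus charge; N1 at the end carries the formal minus charge. On the right, C6 carries a methyl group and one hydrogen, and it is doubly bonded to S4.

As drawn, from left to right, this step is a 1,3-dipolar cycloaddition of a diazo compound to a thiocarbonyl group.

What has to change? Two bonds form, C3-S4 and N1-C6, and they close a ring of five atoms: C3, S4, C6, N1 and N7. In that ring, S4-C6 drops to a single bond, and C3-N7 drops to a single bond. The product has a double bond between N7 and N1. That leaves you with three questions. Do the two new bonds grow at the same pace, or does one run ahead? Which partner hands charge to the other? And how much energy does all this take?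

Go to the transition state. Bond orders are Wiberg bond orders in the IAO basis and charges are IAO charges, at B3LYP-D3(BJ)/def2-SVP. The optimised saddle structure has C3-S4 at 2.51 Å and N1-C6 at 2.27 Å at the transition state. The finished ring has C3-S4 at 1.85 Å at the product end of the path and N1-C6 at 1.48 Å. How far has each new bond come? C3-S4 stands at 28% of its change in bond order at the transition state, and N1-C6 stands at 26% of its change in bond order. Does either one run ahead? At the transition state, C3-S4 and N1-C6 are about equally far along, with a synchronicity of 0.97 at the transition state. And the bonds you started with? At this point the partners hold a C3-N7 bond order of 1.35 at the transition state, an S4-C6 bond order of 1.59 and an N7-N1 bond order of 2.27.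

Now follow the whole path. Along the path C3-S4 and N1-C6 change together, and the path runs in one stage. Where does the saddle lie between the two ends? The saddle point is early.

Which way does the charge go? Partner A has given up 0.18 e of charge at the transition state, and partner B has taken up 0.18 e of charge at the transition state. And the frontier orbitals? The gap from the HOMO of partner B to the LUMO of partner A at B3LYP-D3(BJ)/def2-SVP, 4.8 eV, is larger than the gap from the HOMO of partner A to the LUMO of partner B at B3LYP-D3(BJ)/def2-SVP, 3.6 eV.

Now you can turn to the energies. What follows is electronic energy at ωB97M-V/def2-TZVP on geometries from B3LYP-D3(BJ)/def2-SVP in the gas phase wherever nothing else is named, with each barrier counted from the separated molecules. What does it cost to bend each partner into shape? The electronic distortion energy of partner A at B3LYP-D3(BJ)/def2-SVP in the gas phase, 11.4 kcal/mol, is larger than that of partner B, 3.4 kcal/mol. Against that cost stands an electronic interaction energy of -17.9 kcal/mol between the two distorted partners at the transition state at B3LYP-D3(BJ)/def2-SVP in the gas phase.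

So how high is the barrier? The calculation gives a 0.0 kcal/mol barrier in electronic energy above the separated molecules at ωB97M-V/def2-TZVP//B3LYP-D3(BJ)/def2-SVP in the gas phase. For the same saddle point you also have a 4.8 kcal/mol barrier in electronic energy above the complex of the two partners at ωB97M-V/def2-TZVP//B3LYP-D3(BJ)/def2-SVP in the gas phase. And where does the step end? It ends at a -41.5 kcal/mol reaction energy in electronic energy between the separate, relaxed molecules of the two sides at ωB97M-V/def2-TZVP//B3LYP-D3(BJ)/def2-SVP in the gas phase.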